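What the forecaster could see: the structures, the bonds that change, the level and the medium. What it could not see: any number of the calculation, neither an energy nor a length nor a bond order. The reaction as drawn, for my own later use: `O=[C:5]=[CH:2]F.CC(Cl)=[C:1]=[O:7]>>C/C(Cl)=[C:1]1\[C@H:2](F)[C:5](=O)[O:7]1`. The step drawn here, read from left to right, is a [2+2] cycloaddition of two ketenes to a 4-alkylidene beta-lactone (the diketene type). Partner A is `O=[C:5]=[CH:2]F`, which bears C2 and C5, and partner B is `CC(Cl)=[C:1]=[O:7]`, which bears C1 and O7.

Reading the drawing: C2 carries the fluorine and a hydrogen, and C5 is the central carbon of partner A. C1 is the central carbon of partner B, O7 is its oxygen, and the neighbouring carbon carries the methyl group and the chlorine. C2-C1 and C5-O7 are the two bonds that form. The product is drawn with a four-membered ring and an exocyclic double bond.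

Now the forecast. The forecaster reasoned that C2 would attack as the nucleophilic end of its cumulene. It reasoned that C1 would be the most electrophilic site of partner B. It expected O7 to close onto C5 in the same step. The forecaster thought that C2-C1 would develop first. It expected C5-O7 to stay long at the saddle point, since oxygen attack should come only once C1 had become pyramidal, but it was mistaken about that shape: this linear ketene carbon becomes trigonal planar when attacked. The forecaster assumed an electronic barrier for couplings of this type. It reasoned that two molecules combining into one would lose translational and rotational freedom. It expected that loss to add to the barrier in free energy. The forecaster judged the step moderately exothermic, which should keep the transition state from being late. The forecaster concluded that the transition state would be central overall, with a partly formed carbon-carbon bond and a very loose carbon-oxygen contact.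

On to the calculation, and the energies need their frame. The level is ωB97M-V/def2-TZVP//B3LYP-D3(BJ)/def2-SVP in the gas phase and the energies are given in free energy (harmonic, 1 atm), unless something else is named; a barrier is counted from the separated molecules. For the step as a whole there is a -29.2 kcal/mol reaction energy in free energy (harmonic, 1 atm) between the separate, relaxed molecules of the two sides at ωB97M-V/def2-TZVP//B3LYP-D3(BJ)/def2-SVP in the gas phase. The climb deserves a closer look. Partner by partner, the 9.8 kcal/mol of electronic energy to distort partner A, the 22.1 kcal/mol of electronic energy to distort partner B and the electronic interaction energy of -16.7 kcal/mol between them add up to the barrier of 15.2 kcal/mol in electronic energy above the separated molecules at B3LYP-D3(BJ)/def2-SVP in the gas phase. The electronic distortion energy of partner B at B3LYP-D3(BJ)/def2-SVP in the gas phase, 22.1 kcal/mol, is larger than that of partner A, 9.8 kcal/mol. In free energy the climb comes out as a 32.6 kcal/mol barrier in free energy (harmonic, 1 atm) above the separated molecules at ωB97M-V/def2-TZVP//B3LYP-D3(BJ)/def2-SVP in the gas phase. The blind forecast of 30.0 kcal/mol for the barrier in free energy (harmonic, 1 atm) above the separated molecules at ωB97M-V/def2-TZVP//B3LYP-D3(BJ)/def2-SVP in the gas phase was 2.6 kcal/mol too low.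

Geometry next, one forming bond at a time. For the carbon-carbon bond the optimised structures have a C2-C1 distance of 1.51 Å at the product end of the path and a C2-C1 distance of 1.86 Å at the transition state. The forecast of 1.95 Å for C2-C1 was 0.09 Å too long, which counts as a hit. For the carbon-oxygen bond the computed structures have a C5-O7 distance of 1.39 Å at the product end of the path and a C5-O7 distance of 2.68 Å at the transition state. The forecast of 2.40 Å for C5-O7 was 0.28 Å too short.

Now the bonding at the saddle point. By bond order is meant the Wiberg bond order in the IAO basis, by charge the IAO charge, at B3LYP-D3(BJ)/def2-SVP. The two forming bonds come with a C2-C1 bond order of 0.49 at the transition state and a C5-O7 bond order of 0.08. Inside the old ketene units the structure has a C2-C5 bond order of 1.26 and a C1-O7 bond order of 1.73. Partner A carries C2 with a charge of -0.07 e at the reactant end of the path and C2 with a charge of 0.05 e at the transition state. Its other carbon appears as C5 with a charge of 0.39 e at the reactant end of the path and C5 with a charge of 0.46 e at the transition state.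

How far have the two forming bonds come? C2-C1 has made 50% of its change in bond order, and C5-O7 has made 7% of its change in bond order. On average the two forming bonds stand at 29% of their change in bond order, with a synchronicity of 0.26 at the transition state. C2-C1 is further along than C5-O7 at the transition state. On the overall look of the saddle point: the blind forecast that the transition state would be central does not hold: the saddle point is early.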